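The forecaster thought of a ring closure straight away: a cycloaddition that should close a four-membered lactone in a single concerted but strongly asynchronous event. Let us put the players on the board: partner A is `O=[C:8]=[CH:4]Cl`, which bears C4 and C8, and partner B is `COC(=O)[CH:2]=[O:6]`, which bears C2 and O6. The product as drawn holds a ring of four atoms. Two new bonds form, C4-C2 and C8-O6. C4-C8 drops to a single bond, and C2-O6 drops to a single bond. C4 carries the chlorine and C2 carries the ester group.

Now we follow the forecaster's thinking, taking our time over it. The forecaster reasoned that C8 should be the strongly electrophilic site and that O6 should be the lone-pair donor. It expected C8-O6 to be fairly advanced at the transition state, and it expected C4-C2 to remain long. The forecaster judged that the carbon-oxygen bond would be well formed and that the carbon-carbon bond would only be beginning. It assumed that partner A would have bent considerably. It concluded that the transition state should be central overall. For the barrier, the forecaster pictured an electrophilic partner A paired with an activated partner B. It reasoned that the carbon-carbon bond would have to form through an orthogonal approach with limited overlap early on.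

That gives us several things to check, so let us take them one at a time and turn to the calculation. The level is ωB97X-D/def2-TZVP//B3LYP-D3(BJ)/def2-SVP in the gas phase and the energies are given in electronic energy, unless something else is named; a barrier is counted from the separated molecules. The saddle point has a single imaginary frequency of 397i cm-1, and the path runs in one stage.

We start with the geometry, because the lengths are the easiest things to picture. The optimised structure has C4-C2 at 2.34 Å at the transition state. The forecast of 2.45 Å for C4-C2 came out 0.11 Å too long, which counts as a hit. The other new contact shows C8-O6 at 1.84 Å. The forecast of 1.85 Å for C8-O6 came out 0.01 Å too long, which counts as a hit. For scale, we write down C4-C2 at 1.55 Å at the product end of the path and C8-O6 at 1.37 Å. How is the motion through the saddle point shared between these two contacts? C4-C2 makes up 16% of the stretching of the two forming bonds in the imaginary mode, and C8-O6 makes up 84% of the stretching of the two forming bonds in the imaginary mode.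

Now the energy. We split the climb into what each partner pays to bend and what the two regain from each other. The 16.6 kcal/mol of electronic energy to distort partner A, the 4.3 kcal/mol of electronic energy to distort partner B and the electronic interaction energy of -9.7 kcal/mol between them add up to the barrier of 11.2 kcal/mol in electronic energy above the separated molecules at B3LYP-D3(BJ)/def2-SVP in the gas phase. The figure we keep on the board is a barrier of 18.4 kcal/mol in electronic energy above the separated molecules at ωB97X-D/def2-TZVP//B3LYP-D3(BJ)/def2-SVP in the gas phase. The blind forecast of 24.0 kcal/mol for the barrier in electronic energy above the separated molecules at ωB97X-D/def2-TZVP//B3LYP-D3(BJ)/def2-SVP in the gas phase came out 5.6 kcal/mol too high. At the far end of the path stands the lactone, with a -39.2 kcal/mol reaction energy in electronic energy between the separate, relaxed molecules of the two sides at ωB97X-D/def2-TZVP//B3LYP-D3(BJ)/def2-SVP in the gas phase.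

Let us look next at the frontier orbitals of the separate partners. The gap from the HOMO of partner B to the LUMO of partner A at B3LYP-D3(BJ)/def2-SVP, 5.3 eV, is larger than the gap from the HOMO of partner A to the LUMO of partner B at B3LYP-D3(BJ)/def2-SVP, 4.0 eV. We also want to see where the electrons have gone, and how far the bonds have come, and for that we fix our terms: charges are IAO charges and bond orders are Wiberg bond orders in the IAO basis, at B3LYP-D3(BJ)/def2-SVP. Partner A has given up 0.05 e of charge at the transition state, and partner B has taken up 0.05 e of charge at the transition state.

On the two new contacts we read a bond order of 0.27 for C4-C2 at the transition state and a bond order of 0.38 for C8-O6. Beside them stand a bond order of 1.35 for C4-C8 and a bond order of 1.47 for C2-O6. Let us turn these into progress along the way to the product. C4-C2 has covered 28% of the way to its product bond order, and C8-O6 has covered 37% of the way to its product bond order. The two forming bonds have made 32% of their change in bond order on average. So where on the path does the saddle point stand? The blind forecast that the transition state would be central does not hold: this is an early transition state.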